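Which bonds have to be made and broken in `C=CC[N+:5](=[CH2:9])[O-:6].COC[CH:4]=[CH2:3]>>C=CC[N:5]1[CH2:9][C@@H:4](COC)[CH2:3][O:6]1`, and how far is the reaction energy of this step corrected?

C9-C4 and O6-C3 have to be made, and neither of them exists on the left-hand side. What has to go is one of the two links in each of two double bonds: C9-N5 drops to a single bond, and C4-C3 drops to a single bond. As drawn, from left to right, this step is a 1,3-dipolar cycloaddition of a nitrone to an alkene.

Now let us take the molecules patiently, one at a time, with the atom labels in hand, since the same labels appear on both sides of the arrow. The molecule `C=CC[N+:5](=[CH2:9])[O-:6]` is the nitrone: N5 carries the formal positive charge and an allyl group, O6 carries the formal negative charge, and C9 is a methylene end. Its partner `[CH2:3]=[CH:4]COC` is allyl methyl ether, a terminal alkene: C3 is the methylene end, and C4 carries the methoxymethyl group. Each new bond joins an end of one molecule to an end of the other: the methylene carbon C9 meets the substituted carbon C4, and O6 meets the methylene carbon C3.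

The right-hand side is a single molecule, `C=CC[N:5]1[CH2:9][C@@H:4](COC)[CH2:3][O:6]1`, with a saturated five-membered ring running through N5, C9, C4, C3 and O6 and closing at N5. In it, N5 and O6 carry no formal charge, and C4 is a stereocentre as drawn.

The geometries, the harmonic frequencies and the energies all come from one level, B3LYP-D3(BJ)/def2-SVP in the gas phase; each reaction energy is the difference between the separate, relaxed molecules of the two sides: what the product side has, less what the reactant side has; throughout this class two molecules become one. This step's reaction energy: -32.4 kcal/mol in electronic energy, -27.8 kcal/mol with zero-point energy; the correction is +4.6 kcal/mol. The correction is a change in zero-point energy, the energy that every vibration keeps even at absolute zero: where two molecules join, part of their translation and rotation turns into new vibrations, which add to the product side's zero-point energy. Over 22,029 computed steps of every class in which two molecules become one (up to 28 non-hydrogen atoms), the corrections centre on a median of +4.5 kcal/mol, with four in five between +3.4 kcal/mol and +5.6 kcal/mol; so a step of no known class is estimated by its electronic reaction energy plus 4.5 kcal/mol, with 1.1 kcal/mol as the margin. That count is mostly of cycloadditions, though, and a whole class of any kind can lie outside its margin. The 494 steps counted for this class have their median correction at +4.2 kcal/mol, and four in five of the corrections lie between +3.6 kcal/mol and +4.7 kcal/mol; this step lies inside that range. For a further step of the class: add 4.2 kcal/mol to its electronic reaction energy to obtain the one with zero-point energy; margin 0.6 kcal/mol, as far as that range reaches from the median; the margins told here describe the correction's spread, not the reaction energy's accuracy. On this step, by the count of molecules alone, -32.4 kcal/mol plus 4.5 kcal/mol gives -27.9 kcal/mol, 0.1 kcal/mol from the computed -27.8 kcal/mol: inside the count's margin of 1.1 kcal/mol. By the class's rule the estimate is -32.4 kcal/mol plus 4.2 kcal/mol, or -28.2 kcal/mol: a gap of 0.4 kcal/mol to the computed -27.8 kcal/mol, inside that rule's margin of 0.6 kcal/mol; of the two the rule by the count of molecules lands nearer.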